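`CC[C:2]#[N+:6][CH2-:9].C/[N:3]=[CH:7]/CC(F)F>>CC[C:2]1=[N:6][CH2:9][N:3](C)[C@H:7]1CC(F)F`

`[CH:2]#[N+:6][CH2-:9].C/[N:3]=[CH:7]/CC(F)F>>C[N:3]1[CH2:9][N:6]=[CH:2][C@H:7]1CC(F)F`

The pair shown is made of two reactions of a single class: each time, from left to right as drawn, a 1,3-dipolar cycloaddition of a nitrile ylide to an imine.

In both reactions the imine on the left-hand side is the same molecule, its C7-N3 double bond carrying a methyl group on N3 and a 2,2-difluoroethyl group on C7. Its partner is a nitrile ylide with the chain C2, N6, C9, in which C2 is triply bonded to N6 and C9 is a methylene end with a formal negative charge beside the formally positive N6. The right-hand side of each reaction is one neutral molecule containing a five-membered ring. Its ring runs C2, N6, C9, N3, C7 and back to C2. Two bonds are new on that side: C2-C7 forms and C9-N3 forms. C7-N3 drops to a single bond, and the carbon-nitrogen triple bond of the ylide appears as a double bond; no pair of atoms bonded on the left-hand side is parted on the right-hand side, and the formal charges are gone. The one changed group stands on C2. In the ethyl member it is an ethyl group, and in the hydrogen member it is a hydrogen atom. On the left-hand side this group sits on the triply bonded end of the ylide; on the right-hand side it sits on the ring carbon C2, directly on an atom whose bonds change.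

A reaction energy is, for both members, the difference between the separate, relaxed molecules of the two sides, left-hand side subtracted from right-hand side; structures are not part of the comparison: reactants and products are those of B3LYP-D3(BJ)/def2-SVP, and so are the harmonic frequencies; two reaction energies within 1.0 kcal/mol of each other are too close to call; otherwise the more negative one is named as the lower; the reaction energies compared come from the single level B3LYP-D3(BJ)/def2-SVP, for the gas phase; free energy is meant at 298.15 K, with each molecule as an ideal gas at 1 atm; both reactions join two molecules into one; the entropy lost with the free motion of two molecules enters only the free energy, with a plus sign. The reaction energies in electronic energy are -65.3 kcal/mol (the ethyl member) and -61.4 kcal/mol (the hydrogen member): the ethyl member is lower in reaction energy by 3.9 kcal/mol. For the reaction energy in free energy the calculation returns -45.2 kcal/mol for the ethyl member and -42.1 kcal/mol for the hydrogen member; the two differ by 3.1 kcal/mol, with the ethyl member the lower. The difference, the hydrogen member's reaction energy less the ethyl member's, is itself a reaction energy: that of a formal exchange, the hydrogen member's reaction run forwards and the ethyl member's run backwards. The step from electronic energy to free energy changes the reaction energy of the ethyl member by +20.1 kcal/mol and that of the hydrogen member by +19.3 kcal/mol: the difference goes from +3.9 kcal/mol to +3.1 kcal/mol, a change of 0.8 kcal/mol. The count for this class covers 41 pairs built from 41 reactions: a reaction energy shifts by 19.2 kcal/mol in the median, a difference by 0.3 kcal/mol (sizes only); eight in ten differences change by 0.5 kcal/mol at most; a lower member is named in electronic energy in 35 pairs; in free energy that member stays lower in 32, gives way in none, and the call is too close in 3; the pairs counted for the class include this pair. For one more pair from the class, carry the difference in electronic energy over unchanged; eight times out of ten the difference in free energy lies within 0.5 kcal/mol of that; the lower member stays the lower in 32 of 35 pairs that can be ranked; a difference changes by 0.3 kcal/mol in the median, a reaction energy on its own shifts by 19.2 kcal/mol: at least twice as much; the 0.5 kcal/mol reflects how the differences scatter, not how accurate the harmonic treatment is. The rule, applied to this pair, misses by 0.8 kcal/mol, outside the 0.5 kcal/mol allowed; in electronic energy as in free energy, the lower reaction energy belongs to the ethyl member.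

How often such an estimate holds was counted on some computed cases of the class; for further cases it may hold less often.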